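Groups at the reacting atoms, straight off the drawing: `CO[C@@:2]12[CH:1]=[CH:9][C@@H:3]([CH2:8][CH2:6]1)[C:10](C(F)(F)F)=[C:11]2[N+](=O)[O-]>>CO[c:2]1[cH:1][cH:9][cH:3][c:10](C(F)(F)F)[c:11]1[N+](=O)[O-].[CH2:8]=[CH2:6]`. As drawn, from left to right, this step is a retro-Diels-Alder loss of an alkene from a bicyclooctadiene to an arene.

The reactant has two bridgehead carbons, C2 and C3. C2 carries a methoxy group and C3 a single hydrogen. Three bridges of two carbons each join them. One bridge is C1-C9, drawn double, with one hydrogen on each carbon. A second is C11-C10, also drawn double: C11 stands next to C2 and bears a nitro group, and C10 stands next to C3 and bears a trifluoromethyl group. The third is C6-C8, two methylene carbons joined by a single bond, with C6 on C2 and C8 on C3. Two bonds break in this step, C2-C6 and C3-C8, and none form. Both belong to the saturated bridge, and its two carbons leave as ethene, in which C8-C6 rises to a double bond. What remains is a benzene ring of six carbons, with the nitro group flanked by the methoxy and trifluoromethyl groups and three ring hydrogens side by side. C2-C1, C2-C11, C9-C3 and C3-C10, drawn single in the reactant, gain double-bond character in that ring. C1-C9 and C10-C11, drawn double in the reactant, become ring bonds of the arene.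

Every structure stays as optimised in the gas phase; a solvent model changes the energy alone; one level serves throughout, B3LYP-D3(BJ)/def2-SVP, and the energies are electronic; as its zero a barrier has the reactant at its lowest located minimum. This step's barrier stands at 27.3 kcal/mol in the gas phase and at 26.3 kcal/mol in a conductor-like polarizable continuum model of acetonitrile; that makes a shift of -1.0 kcal/mol. Across the 158 steps counted in this class, the same change of medium shifts the barrier by -0.7 kcal/mol in the median, and by -1.2 kcal/mol to -0.1 kcal/mol in eight of ten; this step is one of the counted; it lies within that span. As for a further step of this class, the barrier in the gas phase less 0.7 kcal/mol serves as the estimate of the one in the conductor-like model of acetonitrile; the margin that goes with the estimate is 0.6 kcal/mol, the farthest that the span runs from its median; the margin speaks of the shift alone and leaves open whether the continuum model is right; the margin of this class is larger than half of its median shift (0.6 kcal/mol against 0.7 kcal/mol): in eight of ten counted steps the barrier shifts the same way, by -1.2 kcal/mol at one end and -0.1 kcal/mol at the other. On the present step 27.3 kcal/mol less 0.7 kcal/mol comes out at 26.6 kcal/mol; in the conductor-like model of acetonitrile the calculation finds 26.3 kcal/mol; the gap, 0.3 kcal/mol, lies inside the margin; had nothing been taken off, 1.0 kcal/mol would lie between the two.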